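`C/[CH:2]=[CH:4]/[CH:8]=[CH:1]/Cl.C[CH:9]=[O:6]>>C[C@H:2]1[CH:4]=[CH:8][C@@H:1](Cl)[C@H:9](C)[O:6]1`

`C/[CH:2]=[CH:4]/[CH:8]=[CH:1]/Cl.FC(F)(F)[CH:9]=[O:6]>>C[C@@H:2]1[CH:4]=[CH:8][C@H:1](Cl)[C@@H:9](C(F)(F)F)[O:6]1`

The pair shown is made of two reactions of a single class: from left to right as drawn, a hetero-Diels-Alder reaction of a diene with a heterodienophile each time.

The methyl member and the trifluoromethyl member hold the same diene on the left-hand side: a chain of four carbons in the order C2, C4, C8, C1, with double bonds C2-C4 and C8-C1, a methyl group on C2 and a chlorine atom on C1. Beside it stands an aldehyde, whose carbon C9 is doubly bonded to O6. The right-hand side of each reaction holds one molecule, with a ring of six atoms: O6, C2, C4, C8, C1 and C9. Two bonds are new there, C1-C9 and C2-O6. C4-C8, a single bond in the diene, rises to a double bond. C1-C8 and C4-C2 each drop to a single bond, and C9-O6 drops to a single bond as well. The two members differ in one group, the group on C9: a methyl group in the methyl member, a trifluoromethyl group in the trifluoromethyl member. On both sides this group sits directly on an atom whose bonds change: C9 is the aldehyde carbon on the left-hand side and a ring carbon bonded to C1 and O6 on the right-hand side.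

Structures are not part of the comparison: reactants and products are the gas-phase ones in both media; the level B3LYP-D3(BJ)/def2-SVP and electronic energy are common to the four reaction energies; a reaction energy is, for both members, the difference between the separate, relaxed molecules of the two sides, left-hand side subtracted from right-hand side; which member has the lower, that is the more negative, reaction energy is said only for differences above 1.0 kcal/mol. The methyl member's reaction energy in the gas phase amounts to -26.4 kcal/mol, the trifluoromethyl member's to -33.8 kcal/mol; the two differ by 7.4 kcal/mol, with the trifluoromethyl member the lower. In a conductor-like polarizable continuum model of toluene the reaction energy of the methyl member is -24.9 kcal/mol and that of the trifluoromethyl member -33.2 kcal/mol: the trifluoromethyl member is lower in reaction energy by 8.3 kcal/mol. Subtracting the methyl member's reaction energy from the trifluoromethyl member's gives the energy of a formal exchange: the trifluoromethyl member's reaction forwards, the methyl member's backwards. As the medium changes, the methyl member's reaction energy shifts by +1.5 kcal/mol, the trifluoromethyl member's by +0.6 kcal/mol; the difference reads -7.4 kcal/mol in the gas phase and -8.3 kcal/mol in the conductor-like model of toluene and so changes by 0.9 kcal/mol. From 470 reactions of this class 479 pairs were formed and counted: this change of medium shifts a reaction energy by 1.1 kcal/mol and the difference within a pair by 0.3 kcal/mol, median sizes; in eight pairs out of ten the difference changes by at most 0.7 kcal/mol; for the 337 pairs that can be ranked in the gas phase, the ranking in the conductor-like model of toluene is the same in 324, reversed in none and too close to call in 13; this pair was itself counted. On a further pair from this class, no correction is applied: the difference in the gas phase is taken over in the conductor-like model of toluene, and eight times out of ten that misses by 0.7 kcal/mol or less; the ranking is kept in 324 of 337 ranked pairs; one reaction energy alone shifts by 1.1 kcal/mol in the median, at least double the 0.3 kcal/mol of a difference; the counts compare one setting with the other and give no verdict on the continuum model. The rule, applied to this pair, misses by 0.9 kcal/mol, outside the 0.7 kcal/mol allowed; the ranking is the same both times: the trifluoromethyl member lies lower in the gas phase and in the conductor-like model of toluene.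

How often such an estimate holds was counted on some computed cases of the class; for further cases it may hold less often.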